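The question: which bonds change in this step, how far apart do its barriers lie in two kinds of calculation, and what does its class allow for a next step? In the reaction `C[CH:1](O)/[CH:5]=[CH:8]\N>>C[C:1]1(O)[CH:8](N)[CH2:5]1`, C1 carries a methyl group, a hydroxyl group and H1, C5 next to it carries one hydrogen, and C8 carries one hydrogen and an amino group. The class of this step gathers steps that start from one molecule, drawn from a public data set and recomputed alike, in each of which, as here, a carbon-carbon bond forms, a carbon-hydrogen bond forms, a carbon-hydrogen bond breaks and a carbon-carbon double bond becomes a single bond. Of a structure only the changing bonds, and which of them have an atom in common, decide on membership; 9 non-hydrogen atoms is the largest member's size. The reactant is an open-chain allylic alcohol and also an enamine: C5 and C8 share the double bond, and C1 and the amino nitrogen are drawn cis across it. Reactant and product are isomers. C1-H1 breaks and C5-H1 forms, while C1-C8 forms in the same step and C5-C8 drops to a single bond. At the saddle point the reacting atoms C1, H1, C5 and C8 form a ring of four atoms. The product is a cyclopropane, a ring of three carbons, C1, C5 and C8, closed by the new bond C1-C8. C1 now bears the methyl and hydroxyl groups and no hydrogen, C5 is a methylene carbon carrying the former H1, and C8 bears the amino group and one hydrogen. On geometries from B3LYP-D3(BJ)/def2-SVP throughout: electronic energies in the gas phase, with barriers from the minimum at the reactant end of the path. This step's barrier is 78.4 kcal/mol at M06-2X/def2-TZVP and 76.6 kcal/mol at ωB97M-V/def2-TZVP: it moves by -1.8 kcal/mol. Over 53 steps of the class, computed alike, that change has a median of -0.5 kcal/mol; its middle eight tenths run from -2.0 kcal/mol to +0.8 kcal/mol: this step lies inside that span. A small median move, -0.5 kcal/mol: the allowance is what to mind; for a next step computed alike expect the barrier at ωB97M-V/def2-TZVP within 1.5 kcal/mol of its barrier at M06-2X/def2-TZVP plus the class's median: eight of ten or more of the counted steps lay inside. With nothing added this step's barriers at M06-2X/def2-TZVP and at ωB97M-V/def2-TZVP lie 1.8 kcal/mol apart; with the median added the sum reads 77.9 kcal/mol and misses by 1.3 kcal/mol: within the allowance. This step is one of the 53 steps counted.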